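Which bonds have to be made and broken in `C[C:4](C)=[S+:5][O-:6].COC(=O)[C:2]#[C:1]C(F)(F)F>>COC(=O)[C:2]1=[C:1](C(F)(F)F)[O:6][S:5][C:4]1(C)C`, and what stands on each side of the arrow?

As drawn, from left to right, this step is a 1,3-dipolar cycloaddition of a sulfine (a thiocarbonyl oxide) to an alkyne.

Two new bonds have to be made: C4-C2 and O6-C1. The drawing marks no bond as broken outright. C4-S5, double on the left, drops to a single bond. C2-C1 is triple on the left and double on the right.

On the left stand two separate molecules. The sulfine `C[C:4](C)=[S+:5][O-:6]` is a chain of three heavy atoms, C4, S5 and O6. S5 carries a formal positive charge and O6 a formal negative charge, and the molecule as a whole is neutral. C4 bears two methyl groups and has no hydrogen of its own. The alkyne `COC(=O)[C:2]#[C:1]C(F)(F)F` has two different ends: C2 bears the methyl ester group, and C1 bears the trifluoromethyl group.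

On the right stands one molecule, `COC(=O)[C:2]1=[C:1](C(F)(F)F)[O:6][S:5][C:4]1(C)C`. It contains a five-membered ring of three carbons, one oxygen and one sulfur, which runs C2, C1, O6, S5, C4 and back to C2. The sulfine supplies three of the ring atoms and the alkyne supplies two. As drawn, the ester-bearing carbon is joined to the dimethyl carbon, and the trifluoromethyl-bearing carbon is joined to oxygen. The product carries no formal charges. C4 now has four single bonds, and S5 has two, one to carbon and one to oxygen.

The energies are electronic, in the gas phase; one set of geometries, optimised at B3LYP-D3(BJ)/def2-SVP, serves both levels; each reaction energy is taken between the separate, relaxed molecules of the two sides.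

At B3LYP-D3(BJ)/def2-SVP this step's reaction energy is -67.3 kcal/mol; at ωB97M-V/def2-TZVP it is -55.6 kcal/mol; the shift is +11.7 kcal/mol.

Among the 679 steps counted for this class, the median shift is +11.6 kcal/mol and eight of ten fall between +9.0 kcal/mol and +13.7 kcal/mol; among those counted, this step lies inside that span.

As to a further step of the class, add 11.6 kcal/mol to its reaction energy at B3LYP-D3(BJ)/def2-SVP to estimate the one at ωB97M-V/def2-TZVP, give or take 2.6 kcal/mol (how far that span reaches from its median); the margin is on the shift between the two levels alone, not on how accurate either level is.

On this step: -67.3 kcal/mol plus 11.6 kcal/mol gives -55.7 kcal/mol, where ωB97M-V/def2-TZVP gives -55.6 kcal/mol, a gap of 0.1 kcal/mol, inside the margin.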